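In `[N-:6]=[N+:5]=[O:3].COc1ccc(C[C:2]#[CH:1])cc1>>COc1ccc(C[c:2]2[n:6][n:5][o:3][cH:1]2)cc1` the bonds to be made are O3-C1 and N6-C2, and none is to be broken. As drawn, from left to right, this step is a 1,3-dipolar cycloaddition of nitrous oxide to an alkyne. On the left stand two molecules. Nitrous oxide is an open chain of three atoms, N6, N5 and O3, drawn with two double bonds, a formal negative charge on N6 and a formal positive charge on N5. The alkyne carries a hydrogen on its terminal carbon C1; the neighbouring carbon C2 bears a methylene group, and that methylene group is attached to a benzene ring with a methoxy group in the para position. On the right stands a single neutral molecule, an oxadiazole with a five-membered ring of two carbons, two nitrogens and one oxygen. As drawn, the oxygen end of nitrous oxide meets the hydrogen-bearing carbon, and the nitrogen end N6 meets the carbon that bears the methylene group. O3-N5 drops to a single bond. C1-C2, a triple bond in the alkyne, is drawn as a double bond in the ring. The formal charges of N5 and N6 are absent from the product. Electronic energies in the gas phase are used throughout; only the level of the energy changes: the geometries are those of B3LYP-D3(BJ)/def2-SVP; each reaction energy is taken between the separate, relaxed molecules of the two sides. From M06-2X/def2-TZVP to ωB97M-V/def2-TZVP this step's reaction energy goes from -42.0 kcal/mol to -45.4 kcal/mol: the reaction energy shifts by -3.4 kcal/mol. Over 56 counted steps of this class, the same change of level shifts the reaction energy by -3.4 kcal/mol in the median, by -3.9 kcal/mol to -3.1 kcal/mol in eight of ten; this step, one of those counted, lies inside that span. As to a further step of the class, the reaction energy at ωB97M-V/def2-TZVP is estimated as the one at M06-2X/def2-TZVP less 3.4 kcal/mol; the margin is 0.5 kcal/mol, as far as that span reaches from the median; the margin tells how well the one level can stand in for the other in this class, not how accurate either is. On this step -42.0 kcal/mol less 3.4 kcal/mol gives -45.4 kcal/mol, which is the value computed at ωB97M-V/def2-TZVP to the tenth.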